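The ring of atoms in which the bonds change has to be found first, and the drawing holds it: `Clc1ccc([N:3]=[N+:4]=[N-:8])cc1.O=[N+]([O-])[CH:9]=[CH2:2]>>O=[N+]([O-])[C@@H:9]1[N:3](c2ccc(Cl)cc2)[N:4]=[N:8][CH2:2]1`. At the saddle point the reacting atoms form a ring of five: N3, N4 and N8 of the azide `[N-]=[N+]=Nc1ccc(Cl)cc1`, with C9 and C2 of the alkene `C=C[N+](=O)[O-]`. The step drawn here, read from left to right, is a 1,3-dipolar cycloaddition of an azide to an alkene.

What must be read off before any energy is asked for? N3 carries the chlorinated benzene ring, C9 carries the nitro group, and C2 is the methylene end. Two bonds form, N3-C9 and N8-C2. C9-C2 drops to a single bond, and so does N3-N4.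

The saddle point and the minima on both sides were optimised at B3LYP-D3(BJ)/def2-SVP, and every other level here is a single point on those geometries. Two things remain open. What does each change of level do to the barrier of this one step? And what, then, is the barrier at each level?

One convention comes first: what follows is electronic energy at B3LYP-D3(BJ)/def2-SVP in the gas phase, with each barrier counted from the separated molecules, wherever nothing else is named.

What does going to B3LYP/def2-SVP do to the barrier of this step? Set against B3LYP-D3(BJ)/def2-SVP, B3LYP/def2-SVP//B3LYP-D3(BJ)/def2-SVP raises the barrier, counted from the separated molecules, by 6.9 kcal/mol; both barriers are in electronic energy in the gas phase. The next level carries another basis set: what happens with B3LYP-D3(BJ)/6-31G(d)? Set against B3LYP-D3(BJ)/def2-SVP, B3LYP-D3(BJ)/6-31G(d)//B3LYP-D3(BJ)/def2-SVP lowers the barrier, counted from the separated molecules, by 1.4 kcal/mol; both barriers are in electronic energy in the gas phase. The remaining level differs in functional and in basis set, and the same question returns: what does ωB97M-V/def2-TZVP do? Set against B3LYP-D3(BJ)/def2-SVP, ωB97M-V/def2-TZVP//B3LYP-D3(BJ)/def2-SVP raises the barrier, counted from the separated molecules, by 6.5 kcal/mol; both barriers are in electronic energy in the gas phase.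

With the three shifts stated, a sceptic still wants the barriers themselves, in the same order of levels and beginning with the geometry's own. With the saddle point and the minima on both sides kept as optimised at B3LYP-D3(BJ)/def2-SVP, the barrier in electronic energy above the separated molecules in the gas phase comes to 10.7 kcal/mol at B3LYP-D3(BJ)/def2-SVP, 17.6 kcal/mol at B3LYP/def2-SVP, 9.3 kcal/mol at B3LYP-D3(BJ)/6-31G(d) and 17.2 kcal/mol at ωB97M-V/def2-TZVP.

One question is left for the two ends of the path: what energy lies between the reactants and the product `O=[N+]([O-])[C@H]1CN=NN1c1ccc(Cl)cc1` at each level? Starting from the level of the geometry, the calculation has a reaction energy of -28.9 kcal/mol at B3LYP-D3(BJ)/def2-SVP in the gas phase, in electronic energy, between the separate, relaxed molecules of the two sides. Next stands a reaction energy of -21.9 kcal/mol at B3LYP/def2-SVP//B3LYP-D3(BJ)/def2-SVP in the gas phase, in electronic energy, between the separate, relaxed molecules of the two sides. The third level in the order brings a reaction energy of -30.0 kcal/mol at B3LYP-D3(BJ)/6-31G(d)//B3LYP-D3(BJ)/def2-SVP in the gas phase, in electronic energy, between the separate, relaxed molecules of the two sides. The remaining level brings a reaction energy of -31.7 kcal/mol at ωB97M-V/def2-TZVP//B3LYP-D3(BJ)/def2-SVP in the gas phase, in electronic energy, between the separate, relaxed molecules of the two sides.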